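The forecaster pictured the step `COc1ccc([C@@H](C)n2c(=O)n3cnc(C(N)=O)c3n[n:5]2)cc1.C=C[CH2:6][Br:3]>>C=C[CH2:6][n+:5]1nc2c(C(N)=O)ncn2c(=O)n1[C@H](C)c1ccc(OC)cc1.[Br-:3]` as an attack of the neutral ring nitrogen N5 on C6 that would expel bromide and leave a cationic fused ring. Read left to right, it is a substitution of halide by the ring nitrogen of a pyridine-type heteroarene. As drawn, the substrate has a six-membered ring holding N5 and a ring carbonyl group, and this ring shares two atoms with a five-membered ring that bears the carboxamide group. N5 is bonded to the ring nitrogen that carries the arylethyl group. C6 is the methylene carbon of the allyl bromide and carries Br3. In the product N5 bears the allyl group and a formal positive charge, and bromide stands apart as an anion. A neural network potential, OrbMol v2, did the calculation.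

The forecaster reasoned that nothing would stabilise the separating charges, so the transition state should have to build a strong ion pair unaided. It judged N5 a poor nucleophile, since its lone pair should have strong s character within an electron-poor unit. It mistakenly held that quaternising N5 would also disrupt the delocalisation of the ring, though the lone pair of N5 lies in the ring plane, outside the π system. The forecaster expected some relief from overlap of the allyl π system with C6, and it reasoned that bromide would be a good leaving group. The large substrate might also stabilise the developing charge. The forecaster concluded that the costs should outweigh these aids in the barrier. It expected the step to be uphill and the charge separation demanding, so it reasoned that the transition state should be late. It judged that C6-Br3 should be strongly stretched and that N5-C6 should be fairly short but clearly unfinished.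

Numbers mean electronic energy, gas phase, with barriers from the complex of the two partners, where nothing else is named. The calculation finds a 48.4 kcal/mol barrier; the blind forecast of 33.0 kcal/mol for the barrier turned out 15.4 kcal/mol too low. Only one starting conformer was followed. Next comes the geometry of the saddle point. GFN2-xTB supplied the Wiberg bond orders and the charges. The two changing bonds appear there with an N5-C6 bond order of 0.66 at the transition state beside a C6-Br3 bond order of 0.11. The three reacting atoms are arranged with an angle N5-C6-Br3 of 157° at the transition state.

The lengths complete the picture. The allyl bromide has C6-Br3 at 1.97 Å at the reactant end of the path. The saddle point shows C6-Br3 at 2.87 Å at the transition state; the forecast of 2.55 Å for C6-Br3 turned out 0.32 Å too short. On the nitrogen side, the product has N5-C6 at 1.50 Å at the product end of the path. The optimised saddle point has N5-C6 at 1.76 Å at the transition state. The forecast of 2.00 Å for N5-C6 turned out 0.24 Å too long. The potential learned from ωB97M-V/def2-TZVPD.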